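In `CC[C:3](=O)[O:8]/[C:4](C)=[N:1]/c1ccc(C#N)cc1>>CC[C:3](=O)[N:1](c1ccc(C#N)cc1)[C:4](C)=[O:8]`, C3 carries an ethyl group and a carbonyl oxygen and is joined to O8. C4 carries a methyl group, is joined to O8 and is doubly bonded to N1, and N1 bears a phenyl ring with a cyano group para to it. Going across the arrow, N1-C3 forms and O8-C3 breaks, while C4-O8 rises to a double bond and C4-N1 drops to a single bond.

The step drawn here, read from left to right, is a Mumm rearrangement.

From these structures alone, the forecaster reasoned that the cyano group would drain density from the lone pair of N1 and would make it a poorer nucleophile. The forecaster pictured a cyclic arrangement in which N1, C4, O8 and C3 would all be partly bonded. Such a geometry should force an acute angle of attack on C3 and should give poor overlap of the lone pair with the carbonyl. The forecaster concluded that both points would push the barrier up.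

For the overall energy, the forecaster reasoned that the product would be clearly favoured. It reasoned that the lone pair of N1 would be conjugated with two carbonyl groups, and it expected a carbon-nitrogen double bond to give way to a stronger carbon-oxygen double bond. The aryl ring should compete for that lone pair and should trim the gain slightly.

Turning to the calculation, energies are given in electronic energy at ωB97M-V/def2-TZVP//B3LYP-D3(BJ)/def2-SVP in the gas phase and a barrier is counted from the reactant at its lowest located minimum, unless something else is named. The saddle point stands at a 20.6 kcal/mol barrier at ωB97M-V/def2-TZVP//B3LYP-D3(BJ)/def2-SVP in the gas phase, in electronic energy, above the reactant at its lowest located minimum. The blind forecast of 28.0 kcal/mol for the barrier in electronic energy above the reactant at its lowest located minimum at ωB97M-V/def2-TZVP//B3LYP-D3(BJ)/def2-SVP in the gas phase came out 7.4 kcal/mol too high.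

The path itself offers a second starting point. Counted from there, the same saddle point carries an 18.4 kcal/mol barrier at ωB97M-V/def2-TZVP//B3LYP-D3(BJ)/def2-SVP in the gas phase, in electronic energy, above the minimum at the reactant end of the path.

The next thing to vary is the level, with the geometries held fixed. On the geometries optimised at B3LYP-D3(BJ)/def2-SVP, the saddle point's and those of the minima on both sides, the barrier in electronic energy above the reactant at its lowest located minimum in the gas phase comes to 17.8 kcal/mol at B3LYP-D3(BJ)/def2-SVP, 19.5 kcal/mol at B3LYP/6-31G(d), 17.5 kcal/mol at B3LYP-D3(BJ)/6-31G(d), 22.9 kcal/mol at M06-2X/def2-TZVP and 20.6 kcal/mol at ωB97M-V/def2-TZVP. Set against the geometry's own level, going from B3LYP-D3(BJ)/def2-SVP to B3LYP/6-31G(d)//B3LYP-D3(BJ)/def2-SVP, in electronic energy in the gas phase, raises the barrier, counted from the reactant at its lowest located minimum, by 1.7 kcal/mol. Beside that comparison stands a second one: going from B3LYP-D3(BJ)/def2-SVP to B3LYP-D3(BJ)/6-31G(d)//B3LYP-D3(BJ)/def2-SVP, in electronic energy in the gas phase, moves the barrier, counted from the reactant at its lowest located minimum, by 0.3 kcal/mol: the two values count as about the same. Last among the levels, going from B3LYP-D3(BJ)/def2-SVP to M06-2X/def2-TZVP//B3LYP-D3(BJ)/def2-SVP, in electronic energy in the gas phase, raises the barrier, counted from the reactant at its lowest located minimum, by 5.1 kcal/mol.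

The medium comes at the end of the comparison, in four continuum treatments. At B3LYP-D3(BJ)/def2-SVP, in electronic energy, a conductor-like polarizable continuum model of acetonitrile in place of the gas phase moves the barrier, counted from the reactant at its lowest located minimum, by 0.8 kcal/mol: the two values count as about the same. Next, at B3LYP-D3(BJ)/def2-SVP, in electronic energy, the SMD (solvation model based on density) continuum model of acetonitrile in place of the gas phase lowers the barrier, counted from the reactant at its lowest located minimum, by 1.5 kcal/mol. For the second solvent, at B3LYP-D3(BJ)/def2-SVP, in electronic energy, a conductor-like polarizable continuum model of toluene in place of the gas phase moves the barrier, counted from the reactant at its lowest located minimum, by 0.4 kcal/mol: the two values count as about the same. Finally, at B3LYP-D3(BJ)/def2-SVP, in electronic energy, the SMD (solvation model based on density) continuum model of toluene in place of the gas phase lowers the barrier, counted from the reactant at its lowest located minimum, by 1.4 kcal/mol.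

What remains is where the step leads. The step has a reaction energy of -10.2 kcal/mol at ωB97M-V/def2-TZVP//B3LYP-D3(BJ)/def2-SVP in the gas phase, in electronic energy, between the reactant and the product, each at its lowest located minimum. The blind forecast of -17.0 kcal/mol for the reaction energy in electronic energy between the reactant and the product, each at its lowest located minimum at ωB97M-V/def2-TZVP//B3LYP-D3(BJ)/def2-SVP in the gas phase came out 6.8 kcal/mol too low. The path has a reaction energy of -12.1 kcal/mol at ωB97M-V/def2-TZVP//B3LYP-D3(BJ)/def2-SVP in the gas phase, in electronic energy, between the minima at the two ends of the path. The same path has a reaction energy of -13.7 kcal/mol at B3LYP-D3(BJ)/def2-SVP in the gas phase, in electronic energy, between the minima at the two ends of the path.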